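`C[C:8](C)=[CH2:9].O=[CH:6][NH:3]O`

The forecaster reasoned that the two methyl groups on C8 should let that carbon carry positive charge. It reasoned that the carbonyl carbon C6 would therefore engage the unsubstituted C9, and that the nitrogen N3 would settle on C8. What has to be known before any of this can be tested? To begin with, who the players are: partner A is `O=[CH:6][NH:3]O`, which bears N3 and C6, and partner B is `[CH2:9]=[C:8](C)C`, which bears C8 and C9. The drawn structures show the rest of the bookkeeping. C9-C6 forms, C8-N3 forms, N3-C6 breaks, and the four reacting atoms make up a ring of four at the transition state. The carbonyl group is kept as an aldehyde in the product `C[C:8](C)([CH2:9][CH:6]=O)[NH:3]O`, and the hydroxyl group stays on N3.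

The forecaster expected the amide bond to be stretched but still present at the transition state. It argued that the partial double-bond character of this bond would have to be overcome as the nitrogen leaves. The forecaster expected the new bond to nitrogen to be long still at that point. It pictured a four-membered array in which a strong bond breaks and two new ones form, and it expected this to be costly in energy. The forecaster concluded that the transition state would be central on the path.

How are the three changing bonds placed at the saddle point? The calculation gives lengths of 1.78 Å for C9-C6 and 2.23 Å for C8-N3 and 1.53 Å for N3-C6 at the transition state. What are the end points against which to read these? For the breaking bond the calculation gives an N3-C6 distance of 1.36 Å at the reactant end of the path, and for the bond to nitrogen it gives a C8-N3 distance of 1.48 Å at the product end of the path.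

A length alone does not say how much bonding there is, and a second measure is needed: by bond order is meant the Wiberg bond order in the IAO basis, by charge the IAO charge, at B3LYP-D3(BJ)/def2-SVP. On that measure the calculation gives C9-C6 with a bond order of 0.62 at the transition state and C8-N3 with a bond order of 0.23. The bond that has to go appears as N3-C6 with a bond order of 0.85. Where does this place the whole set? By the calculation, on average the three forming and breaking bonds stand at 39% of their change in bond order. As for the sequence, along the path C9-C6 changes before C8-N3, and along the path the bonds change in one stage.

Does charge move between the molecules? The calculation finds that partner B has given up 0.30 e of charge at the transition state. On the substituted alkene carbon it gives 0.05 e on C8 at the reactant end of the path and 0.22 e on C8 at the transition state.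

Now the height of the pass, which needs a convention: unless something else is named, an energy here is an electronic energy at ωB97M-V/def2-TZVP on geometries from B3LYP-D3(BJ)/def2-SVP in the gas phase, and a barrier is counted from the separated molecules. How much does the answer depend on the method? According to the calculation, the same saddle point gives a barrier in electronic energy above the separated molecules in the gas phase of 36.8 kcal/mol at B3LYP-D3(BJ)/def2-SVP, 42.6 kcal/mol at M06-2X/def2-TZVP and 41.3 kcal/mol at ωB97M-V/def2-TZVP. What does each molecule pay to reach its shape at the saddle point? By the calculation, the electronic distortion energy of partner B at B3LYP-D3(BJ)/def2-SVP in the gas phase, 15.6 kcal/mol, is smaller than that of partner A, 38.1 kcal/mol. Against this cost the calculation sets an electronic interaction energy of -16.8 kcal/mol between the two distorted partners at the transition state at B3LYP-D3(BJ)/def2-SVP in the gas phase.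

What remains is to go through the items one at a time. On the bond to nitrogen: the blind forecast of 2.05 Å for C8-N3 at the transition state came out 0.18 Å too short. On the amide bond: the forecast of 1.80 Å for N3-C6 came out 0.27 Å too long. On the place along the path: the blind forecast that the transition state would be central does not hold: the transition state is early. On the barrier: the blind forecast of 52.0 kcal/mol for the barrier in electronic energy above the separated molecules at ωB97M-V/def2-TZVP//B3LYP-D3(BJ)/def2-SVP in the gas phase came out 10.7 kcal/mol too high.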